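The bonds to be made and broken are read off the reaction as drawn, `[H]/[N:3]=[C:2](\C)[O:8][C:4](N)=O>>C[C:2]([NH:3][C:4](N)=O)=[O:8]`: C4-N3 forms and C4-O8 breaks. The steps classed with this one are steps that start from one molecule, taken from two public data sets and computed anew; they share one pattern of bonds with it: a carbon-nitrogen bond forms, a carbon-oxygen bond breaks, a carbon-oxygen single bond becomes a double bond and a carbon-nitrogen double bond becomes a single bond. Membership goes by the changing bonds and by which of them share an atom, not by what else the molecule bears; the largest member has 9 non-hydrogen atoms. The reactant holds seven non-hydrogen atoms and no ring. O8 bridges C2 and C4 through two single bonds. C2 carries a methyl group and is joined to N3 by a double bond. N3 bears one hydrogen, and as drawn this hydrogen stands on the same side of the double bond as the methyl group, with O8 on the opposite side. C4 is a carbonyl carbon that also bears an amino group, which makes it the centre of a carbamoyl group held on O8. C2, N3, C4 and O8 are the reacting atoms, and at the saddle point they form a ring of four atoms. Within that set of atoms, C2-O8 rises to a double bond and C2-N3 drops to a single bond, and one molecule of reactant gives one molecule of product made of the same atoms. In the product, acetylurea, N3 bears its hydrogen and links the two carbonyl carbons C2 and C4, O8 is the carbonyl oxygen of C2 alone, and the carbamoyl group stands on N3. The two barriers are taken from the minimum at the reactant end of the path; one level serves throughout, B3LYP-D3(BJ)/def2-SVP, for geometries and harmonic frequencies too; free energies are for an ideal gas at 1 atm, 298.15 K; in this class one molecule passes through the saddle point. A free energy of activation holds more than the electronic barrier: the changes in zero-point energy and thermal enthalpy, and the entropy change times minus the temperature. For this step the calculation gives 32.5 kcal/mol in electronic energy and 31.1 kcal/mol in free energy: its correction is -1.4 kcal/mol. Counted over 46 of the class's steps, the correction has a median of -1.9 kcal/mol; the middle four fifths reach from -3.6 kcal/mol to -0.4 kcal/mol; the step told here lies inside that range. With only the electronic barrier of a further step in hand: take off 1.9 kcal/mol, keep 1.7 kcal/mol as margin; at least four of five counted steps lay inside. On this step the rule predicts 30.6 kcal/mol, the calculation finds 31.1 kcal/mol, 0.5 kcal/mol away, inside the margin.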